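In `COC(=O)[CH:2]=[N+:9]=[N-:4].O=[N+]([O-])[C:7]1=[CH:5]CCC1>>COC(=O)[C@H:2]1[N:9]=[N:4][C@@:7]2([N+](=O)[O-])CCC[C@@H:5]12`, C2 carries a methyl ester group and one hydrogen and is bonded to N9, which leads on to the terminal N4, while C7 carries a nitro group and is doubly bonded to C5 inside a five-membered carbon ring. The step drawn here, read from left to right, is a 1,3-dipolar cycloaddition of a diazo compound to an alkene. Two bonds form, C2-C5 and N4-C7, and they close a new five-membered ring fused to the old one. C2-N9 and C5-C7 each drop to a single bond, and C7 ends up bonded to four non-hydrogen atoms.

The forecaster reasoned that the nitro group on C7 would pull electron density away from C5. It reasoned that C5 would then be the electrophilic end of the alkene and that C2 would be the nucleophilic end of the dipole. The nitro group should lower the barrier relative to an unactivated alkene, while the ester on C2 should keep the barrier above the lowest values for such additions. The forecaster expected the exchange of two pi bonds for two sigma bonds to make the step strongly downhill. It reasoned that the fused ring system and the quaternary C7 would eat into that gain. It reasoned that lost conjugation between the nitro group and the alkene would cost a little more. The reaction should therefore be less deeply downhill than a simple terminal alkene addition.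

As a convention for what comes next, unless the sentence names something else, read every energy as electronic energy at ωB97M-V/def2-TZVP on geometries from B3LYP-D3(BJ)/def2-SVP in the gas phase and every barrier as measured from the separated molecules. The calculation gives a barrier that comes to 12.4 kcal/mol in electronic energy above the separated molecules at ωB97M-V/def2-TZVP//B3LYP-D3(BJ)/def2-SVP in the gas phase. The blind forecast of 12.0 kcal/mol for the barrier in electronic energy above the separated molecules at ωB97M-V/def2-TZVP//B3LYP-D3(BJ)/def2-SVP in the gas phase was 0.4 kcal/mol too low, which counts as a hit.

Zero-point vibration is the first term to enter, and going from electronic energy to electronic energy with zero-point energy at B3LYP-D3(BJ)/def2-SVP in the gas phase raises the barrier, counted from the separated molecules, by 1.5 kcal/mol. The saddle point then stands at a barrier that comes to 13.9 kcal/mol in electronic energy with zero-point energy above the separated molecules at ωB97M-V/def2-TZVP//B3LYP-D3(BJ)/def2-SVP in the gas phase. Thermal terms are next, where going from electronic energy to enthalpy at B3LYP-D3(BJ)/def2-SVP in the gas phase moves the barrier, counted from the separated molecules, by 0.9 kcal/mol: the two values count as about the same. The corresponding figure is a barrier that comes to 13.3 kcal/mol in enthalpy above the separated molecules at ωB97M-V/def2-TZVP//B3LYP-D3(BJ)/def2-SVP in the gas phase. For the step to free energy, going from electronic energy to free energy (harmonic, 1 atm) at B3LYP-D3(BJ)/def2-SVP in the gas phase raises the barrier, counted from the separated molecules, by 15.2 kcal/mol. The saddle point now stands at a barrier that comes to 27.6 kcal/mol in free energy (harmonic, 1 atm) above the separated molecules at ωB97M-V/def2-TZVP//B3LYP-D3(BJ)/def2-SVP in the gas phase.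

The treatment of low modes after Grimme gives each vibration an entropy between that of a harmonic oscillator and that of a free rotor, closer to the rotor the softer the vibration, while zero-point energy and enthalpy stay harmonic. With this treatment, going from electronic energy to free energy (low modes after Grimme, 1 atm) at B3LYP-D3(BJ)/def2-SVP in the gas phase raises the barrier, counted from the separated molecules, by 15.8 kcal/mol. The calculation arrives at a barrier that comes to 28.2 kcal/mol in free energy (low modes after Grimme, 1 atm) above the separated molecules at ωB97M-V/def2-TZVP//B3LYP-D3(BJ)/def2-SVP in the gas phase. A change of standard state gives a barrier that comes to 25.7 kcal/mol in free energy (harmonic, 1 M) above the separated molecules at ωB97M-V/def2-TZVP//B3LYP-D3(BJ)/def2-SVP in the gas phase and a barrier that comes to 26.3 kcal/mol in free energy (low modes after Grimme, 1 M) above the separated molecules at ωB97M-V/def2-TZVP//B3LYP-D3(BJ)/def2-SVP in the gas phase.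

The path ends with a reaction energy of -26.1 kcal/mol in electronic energy between the minima at the two ends of the path at ωB97M-V/def2-TZVP//B3LYP-D3(BJ)/def2-SVP in the gas phase. It also carries a reaction energy of -18.0 kcal/mol in electronic energy between the minima at the two ends of the path at B3LYP-D3(BJ)/def2-SVP in the gas phase. Its overall balance is a reaction energy of -32.6 kcal/mol in electronic energy between the separate, relaxed molecules of the two sides at ωB97M-V/def2-TZVP//B3LYP-D3(BJ)/def2-SVP in the gas phase. The blind forecast of -30.0 kcal/mol for the reaction energy in electronic energy between the separate, relaxed molecules of the two sides at ωB97M-V/def2-TZVP//B3LYP-D3(BJ)/def2-SVP in the gas phase was 2.6 kcal/mol too high.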